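`C/[N+:5]([CH2-:2])=[CH:9]/C#N.C/[CH:6]=[CH:4]/C=O`

A methyl group and a methylene end sit on N5, a cyano group on C9, a formyl group on C4 and a methyl group on C6 in the reaction as drawn: `C/[N+:5]([CH2-:2])=[CH:9]/C#N.C/[CH:6]=[CH:4]/C=O>>C[N:5]1[CH2:2][C@H:4](C=O)[C@@H:6](C)[C@@H:9]1C#N`. As drawn, from left to right, this step is a 1,3-dipolar cycloaddition of an azomethine ylide to an alkene. The ylide, `[CH2-:2]/[N+:5](C)=[CH:9]\C#N`, is a chain of three heavy atoms, C2, N5 and C9, with carbon at both ends. N5 bears the formal positive charge and is double-bonded to C9. C2 bears the formal negative charge and two hydrogens. C9 bears one hydrogen beside its cyano group. The alkene, `C/[CH:6]=[CH:4]/C=O`, is crotonaldehyde, a four-carbon aldehyde whose double bond joins C6 and C4. Each of these two carbons bears one hydrogen and one substituent: the methyl group on C6 and the formyl group on C4, whose carbonyl carbon is attached directly to the reacting atom. Neither the carbon-oxygen double bond of the formyl group nor the triple bond of the cyano group is among the bonds that change. Two bonds form between the partners. C9-C6 joins the cyano-bearing end of the ylide to the methyl-bearing carbon of the alkene, and C2-C4 joins the methylene end to the formyl-bearing carbon. In the same step C6-C4 and N5-C9 each drop to a single bond. The product, `C[C@@H:6]1[C@@H:4](C=O)[CH2:2][N:5](C)[C@H:9]1C#N`, holds a new five-membered ring of N5, C2, C4, C6 and C9 and has no formal charges. N5 is now a neutral tertiary amine nitrogen, and C4, C6 and C9 are three adjacent stereocentres, each drawn with a defined configuration. The geometries come from B3LYP-D3(BJ)/def2-SVP; the barriers, electronic energies in the gas phase, count from the complex of the two partners. The transition state computed for this step is the exo one. Counted from the separated molecules this step's barrier at B3LYP-D3(BJ)/def2-SVP is negative, -1.8 kcal/mol: the two first bind to a complex 11.6 kcal/mol below them, and the saddle point still lies below where they started; so the barriers here count from that complex. Keep basis-set superposition in mind: with a double-zeta basis, partners that sit close use each other's basis functions, so the complex and the saddle point both come out a few kcal/mol too low relative to the separated molecules. Between B3LYP-D3(BJ)/def2-SVP and ωB97M-V/def2-TZVP this step's barrier moves by +0.1 kcal/mol: from 9.8 kcal/mol to 9.9 kcal/mol. For that change the class's median is +1.5 kcal/mol over 308 steps computed alike; eight of ten lie between +0.4 kcal/mol and +2.5 kcal/mol; this step lies under the lower end of that span. For a next step of this class computed alike: add the class's median to the barrier at B3LYP-D3(BJ)/def2-SVP and allow for 1.1 kcal/mol: in eight of ten or more of these steps the sum lay that near the barrier at ωB97M-V/def2-TZVP. For this step the sum is 11.3 kcal/mol and the barrier at ωB97M-V/def2-TZVP 9.9 kcal/mol: 1.4 kcal/mol apart, outside the allowance; without the median added the miss is 0.1 kcal/mol; this step is itself among the 308 steps counted.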